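`[CH2:9]=[CH:5]COc1c(Cn2c(oc(n2)-c2ccc(cc2)C(F)(F)F)=O)cc(-n2ccnc2)c[c:7]1`

Two bonds concern you in this step, C5-C7 and C9-C5, and here is the reaction that holds them: `[CH2:9]=[CH:5]COc1c(Cn2c(oc(n2)-c2ccc(cc2)C(F)(F)F)=O)cc(-n2ccnc2)c[c:7]1>>[CH2:9][C@H:5]1[c:7]2cc(cc(Cn3c(oc(-c4ccc(C(F)(F)F)cc4)n3)=O)c2OC1)-n1ccnc1`. C5-C7 is the new bond. C9-C5 drops to a single bond. The drawing has no bond that breaks. The drawing shows a five-membered ring closure by an aryl radical on an allyl group.

What sits on the reacting atoms? C7 is a carbon of the benzene ring, and it carries an unpaired electron in place of a hydrogen. Its neighbour in that ring bears the oxygen that holds the allyl group. C5 is the inner carbon of the allyl group, and C9 is its terminal methylene carbon. The benzene ring also carries an imidazole ring and a methylene group linked to a second heterocycle, and neither is bonded to C5, C7 or C9.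

So what do you ask? How close do C5 and C7 come at the saddle point? The computation finds C5-C7 of length 2.31 Å at the saddle. What about the double bond? Compare C9-C5 measuring 1.32 Å at the reactant end with a C9-C5 length of 1.34 Å at the transition state. And once the ring has closed? The optimised product has C5-C7 measuring 1.52 Å at the path's end, next to C9-C5 measuring 1.48 Å at the path's product end.

Now, how high is the climb? For the energies, counting starts at the starting minimum, with gas-phase free energy (low modes treated after Grimme, at 298 K and 1 atm). A neural network potential named OrbMol v2 provided both geometries and energies. This step has a barrier that comes to 2.7 kcal/mol. And where does it come out? You find a reaction energy of -33.4 kcal/mol from the first minimum to the last. The path was followed from one starting conformer. The potential aims to copy ωB97M-V/def2-TZVPD.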